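How far does the barrier of the step `C/[N+:1]([O-:8])=[CH:4]/C1CC1.COC[CH:2]=[CH2:7]>>COC[C@H:2]1[O:8][N:1](C)[C@@H:4](C2CC2)[CH2:7]1` differ between the levels of theory applied to its optimised structures?

The ring of atoms in which the bonds change runs through C4, C7, C2, O8 and N1, five atoms at the saddle point, and this saddle point is the exo one. On the left of the arrow, N1 carries a methyl group and a formal positive charge, and it is double-bonded to C4, which bears the cyclopropyl ring. O8 is attached to N1 and carries the formal negative charge. In the partner, C2 bears the methoxymethyl group and is double-bonded to C7, a methylene end. Two bonds form, C4-C7 and O8-C2. C4-N1 drops to a single bond, and C7-C2 drops to a single bond as well. In the drawn product, the methyl group stays on N1, the cyclopropyl ring on C4 and the methoxymethyl group on C2. The step drawn here, read from left to right, is a 1,3-dipolar cycloaddition of a nitrone to an alkene.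

The saddle point and the minima on both sides were optimised at B3LYP-D3(BJ)/def2-SVP. The levels B3LYP-D3(BJ)/6-31G(d) and PBE0-D3(BJ)/def2-SVP are single points on those structures. What does a change of level do to the barrier? How high is the barrier at each level? And what is the energy of the whole step at each?

Here the level is B3LYP-D3(BJ)/def2-SVP in the gas phase, energies are told in electronic energy and a barrier is measured from the separated molecules, save where something else is named. The shift belongs ahead of the barriers themselves, and the level with the other basis set comes first. Set against B3LYP-D3(BJ)/def2-SVP, B3LYP-D3(BJ)/6-31G(d)//B3LYP-D3(BJ)/def2-SVP moves the barrier, counted from the separated molecules, by 1.0 kcal/mol: the two values count as about the same; both barriers are in electronic energy in the gas phase.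

Now for the height of the climb to the saddle point: the barrier in electronic energy above the separated molecules in the gas phase, always with the saddle point and the minima on both sides as optimised at B3LYP-D3(BJ)/def2-SVP, comes to 7.4 kcal/mol at B3LYP-D3(BJ)/def2-SVP, 6.4 kcal/mol at B3LYP-D3(BJ)/6-31G(d) and 6.4 kcal/mol at PBE0-D3(BJ)/def2-SVP.

The energy of the whole step comes next, in the same order of levels. Between the two sides of the arrow, the calculation arrives at a -32.1 kcal/mol reaction energy at B3LYP-D3(BJ)/def2-SVP in the gas phase, in electronic energy, between the separate, relaxed molecules of the two sides. The level with the other basis set assigns the step a -33.7 kcal/mol reaction energy at B3LYP-D3(BJ)/6-31G(d)//B3LYP-D3(BJ)/def2-SVP in the gas phase, in electronic energy, between the separate, relaxed molecules of the two sides. The third level assigns it a -39.1 kcal/mol reaction energy at PBE0-D3(BJ)/def2-SVP//B3LYP-D3(BJ)/def2-SVP in the gas phase, in electronic energy, between the separate, relaxed molecules of the two sides.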